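`CS[C:6]1=[C:8](C)[C@H:1]2[O:11][C:10](=O)[C@:7]1(C(F)(F)F)[CH:3]=[CH:4]2>>O=[C:10]=[O:11].CS[c:6]1[c:7](C(F)(F)F)[cH:3][cH:4][cH:1][c:8]1C`

`C[C:8]1=[C:6](C(F)(F)F)[C@@:7]2(C(F)(F)F)[C:10](=O)[O:11][C@@H:1]1[CH:4]=[CH:3]2>>O=[C:10]=[O:11].C[c:8]1[cH:1][cH:4][cH:3][c:7](C(F)(F)F)[c:6]1C(F)(F)F`

The two reactions shown share their class: either one, taken from left to right as drawn, is a retro-Diels-Alder loss of carbon dioxide from the bicyclic adduct of a 2-pyrone and an alkyne.

Both reactions start from the same skeleton and end in the same way. The left-hand side is one molecule: a six-membered carbon ring of C1, C3, C4, C6, C7 and C8, bridged from C7 to C1 by a ring ester, which is C10 with its carbonyl oxygen and O11. The ring carries two double bonds, C3-C4 and C6-C8, a methyl group on C8 and a trifluoromethyl group on C7. The right-hand side is two molecules: carbon dioxide, made of C10, O11 and the carbonyl oxygen, and a substituted benzene ring built from the six ring carbons.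

Two bonds break, C7-C10 and C1-O11, and no bond forms between atoms that were apart on the left. O11-C10 rises to a double bond. C7-C3, C7-C6, C4-C1 and C1-C8, single on the left, gain double-bond character in the benzene ring, and C3-C4 and C6-C8, drawn double on the left, become bonds of that ring.

The one change is the group on C6: a methylthio group in the methylthio member, a trifluoromethyl group in the trifluoromethyl member. On the left that group stands on a ring carbon next to C7, one end of the broken C7-C10, and two bonds from C1. On the right it stands on C6 between C7 and C8 of the benzene ring, and the carbon dioxide holds none of it.

Structures are not part of the comparison: reactants and products are those optimised at B3LYP-D3(BJ)/def2-SVP for both levels; for both members the reaction energy is taken between the separate, relaxed molecules of the two sides, right-hand side less left-hand side; reaction energies are ranked with their signs, the more negative being the lower, and not ranked at 1.0 kcal/mol or less apart; the four reaction energies are electronic energies, computed for the gas phase.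

The methylthio member's reaction energy at M06-2X/def2-TZVP amounts to -45.0 kcal/mol, the trifluoromethyl member's to -46.6 kcal/mol: the trifluoromethyl member is lower in reaction energy by 1.6 kcal/mol.

At ωB97M-V/def2-TZVP the reaction energy of the methylthio member is -42.3 kcal/mol and that of the trifluoromethyl member -43.5 kcal/mol: the trifluoromethyl member is lower in reaction energy by 1.2 kcal/mol.

Subtracting the methylthio member's reaction energy from the trifluoromethyl member's gives the energy of a formal exchange: the trifluoromethyl member's reaction forwards, the methylthio member's backwards.

On going from M06-2X/def2-TZVP to ωB97M-V/def2-TZVP the reaction energy of the methylthio member shifts by +2.7 kcal/mol, the one of the trifluoromethyl member by +3.1 kcal/mol; that takes the difference from -1.6 kcal/mol to -1.2 kcal/mol: a change of 0.4 kcal/mol.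

Within the class (329 counted pairs from 247 reactions), the median shift of a reaction energy is 2.7 kcal/mol in size, the median change of a difference 0.2 kcal/mol; eight in ten differences change by 0.3 kcal/mol or less; a lower member is named at M06-2X/def2-TZVP in 245 pairs; at ωB97M-V/def2-TZVP that member stays lower in 231, gives way in none, and the call is too close in 14; this pair is one of the pairs counted for the class.

In the case of one more pair from this class, carry the difference at M06-2X/def2-TZVP over unchanged; eight times out of ten the difference at ωB97M-V/def2-TZVP lies within 0.3 kcal/mol of that; in 231 of the 245 ranked pairs the lower member stays the same; for a single reaction energy the median shift is 2.7 kcal/mol: at least twice a difference's 0.2 kcal/mol; the accuracy of either level is not what these counts test.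

Carried over unchanged, this pair's difference would be off by 0.4 kcal/mol, outside the 0.3 kcal/mol allowed; at M06-2X/def2-TZVP as at ωB97M-V/def2-TZVP, the lower reaction energy belongs to the trifluoromethyl member.

How often such an estimate holds was counted on some computed cases of the class; for further cases it may hold less often.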